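How high is the barrier of the step drawn below, and what do its two changing bonds look like at the transition state?

The reaction as drawn is `C1C[C@H](c2onc(c2)CCCC)[N:7](C)C1.C(=O)(NC)[CH2:1][Cl:8]>>CCCCc1cc([C@H]2CCC[N@@+:7]2(C)[CH2:1]C(=O)NC)on1.[Cl-:8]`. What happens here is an SN2 attack on an alkyl halide by a tertiary amine.

The substrate carries a saturated five-membered ring with one nitrogen atom. It also carries a second five-membered ring, with adjacent oxygen and nitrogen atoms and a butyl group. The two rings are joined through the saturated ring's carbon next to its nitrogen. That nitrogen is N7, bonded to three carbons: a methyl carbon and two ring carbons. In the chloroacetamide, C1 is a methylene carbon bonded to Cl8 and to the carbonyl carbon of the methylamide group. Two bonds change: N7-C1 forms and C1-Cl8 breaks. In the product, N7 is bonded to four carbons and carries a formal positive charge, and Cl8 stands apart as chloride.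

How long are N7-C1 and C1-Cl8 on the two sides of the step, and how long at the transition state? The calculation finds C1-Cl8 of length 1.79 Å in the path's first minimum and an N7-C1 distance of 1.50 Å at the path's product end. The saddle point shows lengths of 2.02 Å for N7-C1 and 2.31 Å for C1-Cl8 in the transition state.

What do the bond orders say of the same two bonds? In what follows, GFN2-xTB provided both the charges and the Wiberg bond orders. The saddle point has N7-C1 with a bond order of 0.35 at the saddle point, next to C1-Cl8 with a bond order of 0.52.

Which partner has lost charge at the transition state, and which has gained it? The substrate has given up charge at the saddle point, and the chloroacetamide has taken up charge at the transition state.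

That leaves the height of the step. As to that height, gas-phase electronic energy is meant, counted from the complex of the two partners, unless said otherwise. A neural network potential named OrbMol v2 gave energies and structures. For this step the computation shows a barrier of 26.8 kcal/mol. A single initial conformer underlies the barrier. The potential was trained to match ωB97M-V in def2-TZVPD.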